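`COC(=O)C[S@@:5](=[O:9])[S:1][CH2:3]c1ccccc1`

On the left of the reaction as drawn, a benzyl group sits on S1 and a methylene group carrying the methyl ester sits on S5: `COC(=O)C[S@@:5](=[O:9])[S:1][CH2:3]c1ccccc1>>COC(=O)C[S:5][OH:9].c1ccc([CH:3]=[S:1])cc1`. As drawn, from left to right, this step is a syn elimination of a thiosulfinate over five centres, giving a thiocarbonyl compound and a sulfenic acid. S5 is the sulfinyl sulfur: it bears O9 through a double bond, the ester-bearing methylene and S1, and it is drawn as a stereocentre. S1 has two neighbours, S5 and C3. C3 is the benzylic carbon; it carries the phenyl ring and two hydrogens, of which H3 is the one that is transferred. O9 bears no hydrogen in the reactant and lies two bonds from S1, by way of S5. At the saddle point the reacting atoms form a ring of five atoms: H3, C3, S1, S5 and O9. The bond H3-C3 breaks, the bond H3-O9 forms and S1-S5 breaks, which parts the molecule into two fragments. In the same step C3-S1 rises to a double bond and S5-O9 drops to a single bond. One product, `COC(=O)C[S:5][OH:9]`, is the sulfenic acid, in which S5 bears the methylene and O9 is now a hydroxyl oxygen. The other, `[S:1]=[CH:3]c1ccccc1`, is the thiocarbonyl compound, in which C3 bears the phenyl ring, one hydrogen and the double bond to S1. Barriers from the reactant at its lowest located minimum, in electronic energy, in the gas phase, on geometries optimised at B3LYP-D3(BJ)/def2-SVP. At B3LYP/def2-SVP this step's barrier is 12.9 kcal/mol, at B3LYP-D3(BJ)/def2-SVP 15.7 kcal/mol: a move by +2.8 kcal/mol. The median move among 96 steps of its class computed alike is +0.7 kcal/mol; eight of ten are found in the span from +0.1 kcal/mol to +1.9 kcal/mol: this step lies over the upper end of that span. Here the allowance outweighs the class's median move, +0.7 kcal/mol; the B3LYP-D3(BJ)/def2-SVP barrier of a next step computed alike is estimated from its B3LYP/def2-SVP barrier by adding the class's median, and 1.2 kcal/mol is the allowance: the sum lay that near in eight of ten or more of the steps counted. Left as they are, this step's two barriers are 2.8 kcal/mol apart; the sum comes to 13.6 kcal/mol with the median, 2.1 kcal/mol away: outside the allowance. None of the 96 steps counted is this step. The def2-SVP basis is too small for the bonds of oxidised sulfur. This step's barrier is better taken from ωB97M-V/def2-TZVP, which on the same geometries gives 27.9 kcal/mol.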